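Which bonds form and break in the step `CC(=O)c1ccc(N=[C:1]=[N:6]C)cc1.[O:5]=[CH:7][OH:2]>>CC(=O)c1ccc(/N=[C:1](/[NH:6]C)[O:5][CH:7]=[O:2])cc1`, and what barrier does it carry?

In `CC(=O)c1ccc(N=[C:1]=[N:6]C)cc1`, C1 is the carbon of the carbodiimide unit, drawn with a double bond to each of its two nitrogens. N6 carries a methyl group, and the other nitrogen carries a benzene ring with an acetyl group in the para position. In `[O:5]=[CH:7][OH:2]`, C7 bears one hydrogen and two oxygens: O5 is drawn double to C7, and O2 is drawn single to C7 and bears H2.

As drawn, from left to right, this step is an addition of a carboxylic acid to a carbodiimide over a ring of six, giving the O-acylisourea.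

O5 and H2 add across the N6-C1 double bond: C1-O5 forms, N6-H2 forms, and N6-C1 drops to a single bond. H2 passes from O2, and O2-H2 breaks. At C7 the two oxygens exchange their drawn roles: O5-C7 drops to a single bond and C7-O2 rises to a double bond. In the product `CC(=O)c1ccc(/N=[C:1](/[NH:6]C)[O:5][CH:7]=[O:2])cc1`, the neighbours of C1 are O5, N6 and the nitrogen bearing the benzene ring. N6 carries the methyl group and the former H2. O5 links C1 to C7, which is now a formyl carbon bearing its hydrogen and O2.

Every barrier here is an electronic energy at B3LYP-D3(BJ)/def2-SVP; nothing was optimised in a solvent model: the gas-phase geometries are kept, and the energy in such a model is computed on them as they are; the zero of every barrier is the separated molecules.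

This step has a barrier of 5.9 kcal/mol in a conductor-like polarizable continuum model of acetonitrile and one of 6.5 kcal/mol in the SMD (solvation model based on density) continuum model of acetonitrile, a shift of +0.6 kcal/mol with the change of model.

Taking the 69 counted steps of the class together, the median of the shifts is +0.8 kcal/mol, and +0.5 kcal/mol to +1.2 kcal/mol is the span of eight in ten; this step belongs to those counted and lies within that span.

When a further step of the class is taken up, add 0.8 kcal/mol to the value in the conductor-like model of acetonitrile, and the result estimates that step's barrier in the SMD model of acetonitrile, in most cases within 0.4 kcal/mol, the farthest that the span runs from its median; the margin is on the shift alone, not on how true either model is.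

On the present step 5.9 kcal/mol plus 0.8 kcal/mol comes out at 6.7 kcal/mol, while the SMD model of acetonitrile gives 6.5 kcal/mol, a distance of 0.2 kcal/mol, inside the margin; without the 0.8 kcal/mol of the rule the gap is 0.6 kcal/mol.

How often such an estimate holds was counted on some computed cases of the class; for further cases it may hold less often.

For steps of this kind the more reliable ωB97M-V/def2-TZVP puts the gas-phase barrier about 6 kcal/mol higher than B3LYP-D3(BJ)/def2-SVP does.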